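The forecaster could see the structures, the bonds that change, the level and the medium. It could see no number of the calculation: no energy, no length, nothing else computed. Put yourself in that seat, because you are going to follow the same road. The drawing in front of you is this: `COC[N:9]=[N+:2]=[N-:5].COC[C:3](C)=[CH2:8]>>COC[N:9]1[N:2]=[N:5][CH2:8][C@@:3]1(C)COC`.

As drawn, from left to right, this step is a 1,3-dipolar cycloaddition of an azide to an alkene.

Partner A is `COC[N:9]=[N+:2]=[N-:5]`, which bears N2, N5 and N9, and partner B is `[CH2:8]=[C:3](C)COC`, which bears C3 and C8.

What can you read off the drawing? N9 carries a methoxymethyl group, and N5 is the bare end of the azide. C3 carries a methyl group and a methoxymethyl group. C8 is a methylene end with two hydrogens and no other substituent. Two bonds form, N9-C3 and N5-C8. C3-C8 and N9-N2 each drop to a single bond. Count the atoms of the new ring from the product: N9, N2, N5, C8 and C3. In the product, C3 is bonded to N9, to C8, to the methyl group and to the methoxymethyl group.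

Before you read on, try the reasoning yourself. How close should each pair of atoms be at the transition state? The forecaster reasoned that N5 could close in tightly on the open methylene end at C8. It argued that the groups on C3 and N9 would keep the other pair of atoms apart. The forecaster expected the N5-C8 distance to be noticeably shorter than the N9-C3 distance.

And how high should the barrier be? The forecaster reasoned that the alkene had no electron-withdrawing group to help it along. It reasoned that the addition would not be fast. The forecaster thought that the azide would have to pay for its bending before the new bonds were well developed. The forecaster expected an early transition state with both forming bonds still long and the ring still open.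

Now turn to the calculation, and start with the geometry of the saddle point. The optimised structure has N5-C8 at 2.10 Å at the transition state. The forecast of 2.13 Å for N5-C8 turned out 0.03 Å too long, which counts as a hit. At the other end of the dipole stands N9-C3 at 2.18 Å. The forecast of 2.45 Å for N9-C3 turned out 0.27 Å too long. Set side by side, N5-C8 at the transition state, 2.10 Å, is shorter than N9-C3, 2.18 Å. For scale, the path ends with N5-C8 at 1.48 Å at the product end of the path and N9-C3 at 1.48 Å.

Lengths are one ruler, and here is a second. The charges are IAO charges and the bond orders are of Wiberg's kind, in the IAO basis, at B3LYP-D3(BJ)/def2-SVP. At the saddle point you read a bond order of 0.39 for N5-C8 at the transition state and a bond order of 0.29 for N9-C3. Among the bonds that were there from the start, you find a bond order of 1.41 for N9-N2, a bond order of 1.51 for C3-C8 and a bond order of 2.07 for N2-N5. How far have the new bonds come? N9-C3 has covered 31% of the way to its product bond order, and N5-C8 has covered 39% of the way to its product bond order. On average the two forming bonds stand at 35% of their change in bond order, with a synchronicity of 0.88 at the transition state. And the place of this structure on the path? The blind forecast that the transition state would be early holds: this is an early transition state.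

Where does the charge go on the way up? Partner A has taken up 0.09 e of charge at the transition state, and partner B has given up 0.09 e of charge at the transition state. Which orbital pair lies closer? The gap from the HOMO of partner A to the LUMO of partner B at B3LYP-D3(BJ)/def2-SVP, 7.5 eV, is larger than the gap from the HOMO of partner B to the LUMO of partner A at B3LYP-D3(BJ)/def2-SVP, 6.2 eV.

Now for the energies, and you need to know how they are counted. Unless something else is named, barriers are counted from the separated molecules and given in electronic energy, in the gas phase, at ωB97M-V/def2-TZVP//B3LYP-D3(BJ)/def2-SVP. Take the whole step first, which comes to a -33.9 kcal/mol reaction energy at ωB97M-V/def2-TZVP//B3LYP-D3(BJ)/def2-SVP in the gas phase, in electronic energy, between the separate, relaxed molecules of the two sides. Then ask what it costs to bring each partner into its shape at the saddle point. The electronic distortion energy of partner B at B3LYP-D3(BJ)/def2-SVP in the gas phase, 8.6 kcal/mol, is smaller than that of partner A, 22.5 kcal/mol. Against that bill stands an electronic interaction energy of -17.1 kcal/mol between the two distorted partners at the transition state at B3LYP-D3(BJ)/def2-SVP in the gas phase. The 22.5 kcal/mol of electronic energy to distort partner A, the 8.6 kcal/mol of electronic energy to distort partner B and the electronic interaction energy of -17.1 kcal/mol between them add up to the barrier of 14.0 kcal/mol in electronic energy above the separated molecules at B3LYP-D3(BJ)/def2-SVP in the gas phase.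

Does the surrounding medium matter? At B3LYP-D3(BJ)/def2-SVP, in electronic energy, the SMD (solvation model based on density) continuum model of acetonitrile in place of the gas phase moves the barrier, counted from the separated molecules, by 0.8 kcal/mol: the two values count as about the same. Swap the solvent once more: at B3LYP-D3(BJ)/def2-SVP, in electronic energy, the SMD (solvation model based on density) continuum model of toluene in place of the gas phase moves the barrier, counted from the separated molecules, by 0.9 kcal/mol: the two values count as about the same.

One question remains, the one everybody was waiting for: how high is the barrier? Level after level on the same structures (the saddle point and the minima on both sides, from B3LYP-D3(BJ)/def2-SVP), the barrier in electronic energy above the separated molecules in the gas phase reads 14.0 kcal/mol at B3LYP-D3(BJ)/def2-SVP, 17.7 kcal/mol at M06-2X/6-31G(d), 23.1 kcal/mol at M06-2X/def2-TZVP, 19.3 kcal/mol at ωB97X-D/6-311+G(d,p) and 20.6 kcal/mol at ωB97M-V/def2-TZVP. The blind forecast of 22.0 kcal/mol for the barrier in electronic energy above the separated molecules at ωB97M-V/def2-TZVP//B3LYP-D3(BJ)/def2-SVP in the gas phase turned out 1.4 kcal/mol too high, which counts as a hit.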